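Read from `CC(C)(C)[C:4](=[O:8])[N-:5][N+:7]#[C:9]c1ccccc1Cl>>CC(C)(C)[c:4]1[o:8][c:9](-c2ccccc2Cl)[n:7][n:5]1`, the one bond to be made is C9-O8, and no pair of bonded atoms is parted. As drawn, from left to right, this step is a ring closure of an N-acyl nitrile imine to a 1,3,4-oxadiazole.

The reactant is an open chain. Its tert-butyl group stands on C4, the carbonyl carbon, which has a double bond to O8 and a single bond to N5. N5 bears a formal negative charge and is bonded to N7. N7 bears a formal positive charge and is joined by a triple bond to C9. C9 carries a phenyl ring with a chlorine atom on the ring carbon next to the point of attachment. Between O8 and C9 the chain runs through C4, N5 and N7. In this open form O8 has one neighbour, C4, and C9 has two, N7 and a carbon of the phenyl ring.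

The product is a neutral five-membered ring holding one oxygen and two adjacent nitrogens, and it carries no formal charges. With the new C9-O8 bond, O8 is bonded to both C4 and C9, and C9 has O8 as its third neighbour. Written with localised bonds, the ring shows the remaining changes of the drawing. C4-O8 drops to a single bond. N5-C4 rises to a double bond. C9-N7, a triple bond in the reactant, is a double bond in the product.

Electronic energies in the gas phase are used throughout; the geometries come from B3LYP-D3(BJ)/def2-SVP and stay the same at both levels; a reaction energy is the difference between the reactant and the product, each at its lowest located minimum. At B3LYP/def2-SVP this step's reaction energy is -28.9 kcal/mol; at B3LYP-D3(BJ)/def2-SVP it is -30.1 kcal/mol; that is a shift of -1.2 kcal/mol. In this class, with 134 steps counted, shifts run from -1.0 kcal/mol to -0.5 kcal/mol in eight cases of ten, with a median of -0.9 kcal/mol; this step is not among those counted; it lies under that span. With a further step of this class in hand, the reaction energy at B3LYP-D3(BJ)/def2-SVP is estimated as the one at B3LYP/def2-SVP less 0.9 kcal/mol, allowing 0.4 kcal/mol, as far as that span reaches from the median; it is the shift's spread that the margin measures: how near either level comes to the true value is another matter. For this step the rule yields -28.9 kcal/mol less 0.9 kcal/mol, that is -29.8 kcal/mol; at B3LYP-D3(BJ)/def2-SVP the calculation gives -30.1 kcal/mol, a gap of 0.3 kcal/mol, inside the margin; the rule aside, 1.2 kcal/mol separates the value at B3LYP/def2-SVP from the value at B3LYP-D3(BJ)/def2-SVP; since the margin is the span's longer side, a step beyond the end nearer the median can still lie inside it. This step's reaction energy is better taken from ωB97M-V/def2-TZVP, which on the same geometries gives -39.7 kcal/mol.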